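Take this step with me: `CC[C:1](=[O:6])[N:7](C)[SiH:4](C)C>>CC/[C:1]([O:6][SiH:4](C)C)=[N:7]\C`. Start on the left. C1 carries an ethyl group and a double bond to O6, and it is bonded to N7. N7 carries a methyl group and the silyl group, whose silicon, Si4, bears two methyl groups and one hydrogen. And on the right? Si4 is now bonded to O6, while the ethyl group stays on C1 and the methyl group stays on N7. Which bonds have to change? Si4-O6 forms and Si4-N7 breaks, while N7-C1 rises to a double bond and C1-O6 drops to a single bond.

As drawn, from left to right, this step is a 1,3-shift of a silyl group from nitrogen to oxygen.

The saddle point and the minima on both sides were optimised at B3LYP-D3(BJ)/def2-SVP, and every other level you meet today is a single point on those geometries. So you have three questions. How high is the saddle point? What is the reaction energy? And how far do these numbers differ from level to level?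

First, the convention: unless something else is named, an energy here is an electronic energy at B3LYP-D3(BJ)/def2-SVP in the gas phase, and a barrier is counted from the reactant at its lowest located minimum. At the level of the geometry, the calculation gives a barrier of 17.5 kcal/mol in electronic energy above the reactant at its lowest located minimum at B3LYP-D3(BJ)/def2-SVP in the gas phase. For the two sides of the step you have a reaction energy of 6.2 kcal/mol in electronic energy between the separate, relaxed molecules of the two sides at B3LYP-D3(BJ)/def2-SVP in the gas phase.

Now take away the dispersion term. What do you get? The step comes out with a barrier of 16.9 kcal/mol in electronic energy above the reactant at its lowest located minimum at B3LYP/def2-SVP//B3LYP-D3(BJ)/def2-SVP in the gas phase. At B3LYP-D3(BJ)/def2-SVP, in electronic energy, the D3(BJ) dispersion term moves the barrier, counted from the reactant at its lowest located minimum, by 0.6 kcal/mol, which counts as about the same. Its two sides stand at a reaction energy of 5.1 kcal/mol in electronic energy between the separate, relaxed molecules of the two sides at B3LYP/def2-SVP//B3LYP-D3(BJ)/def2-SVP in the gas phase.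

Next, keep the dispersion term and change the basis set. You now read a barrier of 16.8 kcal/mol in electronic energy above the reactant at its lowest located minimum at B3LYP-D3(BJ)/def2-TZVP//B3LYP-D3(BJ)/def2-SVP in the gas phase. Going from B3LYP-D3(BJ)/def2-SVP to B3LYP-D3(BJ)/def2-TZVP//B3LYP-D3(BJ)/def2-SVP, in electronic energy in the gas phase, moves the barrier, counted from the reactant at its lowest located minimum, by 0.7 kcal/mol, which counts as about the same. The two sides give a reaction energy of 4.2 kcal/mol in electronic energy between the separate, relaxed molecules of the two sides at B3LYP-D3(BJ)/def2-TZVP//B3LYP-D3(BJ)/def2-SVP in the gas phase.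

Two levels remain. What about M06-2X/6-31G(d)? Here the step has a barrier of 16.4 kcal/mol in electronic energy above the reactant at its lowest located minimum at M06-2X/6-31G(d)//B3LYP-D3(BJ)/def2-SVP in the gas phase. Going from B3LYP-D3(BJ)/def2-SVP to M06-2X/6-31G(d)//B3LYP-D3(BJ)/def2-SVP, in electronic energy in the gas phase, lowers the barrier, counted from the reactant at its lowest located minimum, by 1.1 kcal/mol. Between the two sides you find a reaction energy of 4.7 kcal/mol in electronic energy between the separate, relaxed molecules of the two sides at M06-2X/6-31G(d)//B3LYP-D3(BJ)/def2-SVP in the gas phase.

And the last one, ωB97X-D/def2-SVP? The step shows a barrier of 17.5 kcal/mol in electronic energy above the reactant at its lowest located minimum at ωB97X-D/def2-SVP//B3LYP-D3(BJ)/def2-SVP in the gas phase. Going from B3LYP-D3(BJ)/def2-SVP to ωB97X-D/def2-SVP//B3LYP-D3(BJ)/def2-SVP, in electronic energy in the gas phase, moves the barrier, counted from the reactant at its lowest located minimum, by 0.0 kcal/mol, which counts as about the same. For its two sides, you have a reaction energy of 7.7 kcal/mol in electronic energy between the separate, relaxed molecules of the two sides at ωB97X-D/def2-SVP//B3LYP-D3(BJ)/def2-SVP in the gas phase.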